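What has to happen to the bonds in `N[C:6](N)=[N:7][C:9](=O)[NH:8]O>>N[C:6](N)([N:7]=[C:9]=O)[NH:8]O`, and how far does the barrier of this step depend on the way it is calculated?

The bond to make is N8-C6, and the bond to break is N8-C9. This step is classed by the bonds that change in it: a carbon-nitrogen bond forms, a carbon-nitrogen bond breaks, a carbon-nitrogen single bond becomes a double bond and a carbon-nitrogen double bond becomes a single bond; the other members are steps that start from one molecule, taken from a public data set and computed anew, that share this pattern. Membership goes by the changing bonds and by which of them share an atom, not by what else the molecule bears; the largest member has 10 non-hydrogen atoms.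

Let us read the reactant along its chain. C6 carries two amino groups and is joined to N7 by a double bond. N7 has a single bond to C9 and carries no hydrogen as drawn. C9 is the carbon of a carbonyl group, and it also bears N8. N8 carries one hydrogen and a hydroxyl group. The four reacting atoms are therefore linked in the order C6, N7, C9, N8, with C6 and N8 at the two ends of that chain. At the saddle point, these atoms form a ring of four atoms. C6-N7 drops to a single bond, and C9-N7 rises to a double bond. In the product, C6 bears four nitrogen atoms: the two amino groups, N7, and N8 with its hydrogen and hydroxyl group. N7, C9 and the carbonyl oxygen now make up an isocyanate group.

Both barriers are electronic energies in the gas phase, counted from the minimum at the reactant end of the path, on geometries from B3LYP-D3(BJ)/def2-SVP. From M06-2X/def2-TZVP to ωB97M-V/def2-TZVP this step's barrier goes from 36.4 kcal/mol to 34.4 kcal/mol: by -2.0 kcal/mol. In its class, 116 steps computed alike, the same change comes to -1.6 kcal/mol in the median and to between -2.4 kcal/mol and -0.6 kcal/mol in eight of ten: this step lies inside that span. Take the barrier at M06-2X/def2-TZVP of a next step computed alike and add the median of its class; the barrier at ωB97M-V/def2-TZVP should lie within 1.0 kcal/mol of that: eight of ten or more of the counted steps lay inside. If nothing is added, this step's barrier at M06-2X/def2-TZVP is 2.0 kcal/mol off the one at ωB97M-V/def2-TZVP; adding the median gives 34.8 kcal/mol and leaves 0.4 kcal/mol: within the allowance. This step belongs to the 116 steps counted.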